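The forecaster could see the drawn structures, the list of bonds that change, the level and the medium; it could see no number of the calculation. The reaction is `C/[C:1](=[C:2](\C)[CH:9](C)N)[NH2:5]>>[H]/[N:5]=[C:1](C)/[C:2](C)=[C:9](\C)N.[H][H]`. In the reactant `C/[C:1]([NH2:5])=[C:2](\C)[CH:9](C)N`, N5 carries H5 and is bonded to C1, C1 is drawn with a double bond to C2, and C2 is bonded to C9, which carries H9, a methyl group and an amino group. Between reactant and products H9-H5 forms, C9-H9 breaks and N5-H5 breaks. C2-C1 drops to a single bond, while C9-C2 and C1-N5 each rise to a double bond. The six reacting atoms make up one ring at the transition state, and the products are `[H]/N=C(C)/C(C)=C(\C)N` and `[H][H]`.

From these structures the forecaster reasoned that H5 would leave nitrogen like a proton and that H9 would leave C9 like a hydride. It thought that six electrons would shift around the ring in one act. The forecaster argued that a thermal loss of dihydrogen should be difficult, because the two hydrogen atoms begin apart and because two strong bonds to hydrogen would have to be paid for before the new conjugation gives anything back. The forecaster expected the amino group on C9 to stabilise the positive character that C9 would develop, and it expected the methyl groups to add to this. A barrier in the range usual for such extrusions, reduced somewhat by these groups, was therefore expected. The forecaster pictured the two hydrogen atoms close to their distance in the product molecule, and it pictured N5-H5 as clearly stretched but not severed. On the position of the transition state the forecaster expected a central one.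

Now the geometry of the saddle point. The calculation gives 0.97 Å for H9-H5 and 1.78 Å for C9-H9 and 1.33 Å for N5-H5 at the transition state. On the terms used next: by bond order is meant the Wiberg bond order in the IAO basis, by charge the IAO charge, at B3LYP-D3(BJ)/def2-SVP on the data set's geometries. In these terms the calculation gives a bond order of 0.48 for H9-H5 at the transition state, a bond order of 0.28 for C9-H9 and a bond order of 0.44 for N5-H5. On the two breaking bonds: the bond order of N5-H5 at the transition state, 0.44, is larger than that of C9-H9, 0.28. The carbon and nitrogen skeleton of the ring shows a bond order of 1.29 for C9-C2 at the transition state, a bond order of 1.39 for C2-C1 and a bond order of 1.44 for C1-N5. The two hydrogen atoms differ in charge: the calculation gives a charge of -0.17 e on H9 and a charge of 0.13 e on H5. Their former partners carry a charge of 0.18 e on C9 and a charge of -0.47 e on N5. On how far the bonds have changed: the three forming and breaking bonds have made 57% of their change in bond order on average.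

The energies need a convention: unless something else is named, an energy here is an electronic energy at B3LYP-D3/TZVP in the gas phase, and a barrier is counted from the reactant as the data set optimised it on its own. The RGD1 data set gives the energies, at B3LYP-D3/TZVP; ours, on the set's geometries, are the bond orders and charges, at B3LYP-D3(BJ)/def2-SVP; the set assigned the saddle point to this reaction with a trained classifier, and it reports no path followed from it at a DFT level. For the forward direction the calculation gives a 50.9 kcal/mol barrier in electronic energy at B3LYP-D3/TZVP in the gas phase (above the reactant as the data set optimised it on its own). For the two sides it gives a reaction energy of 23.5 kcal/mol in electronic energy at B3LYP-D3/TZVP in the gas phase (between the molecules of the two sides, each as the data set optimised it on its own). For the way back it gives a reverse barrier of 27.4 kcal/mol in electronic energy at B3LYP-D3/TZVP in the gas phase (above the separate products, each as the data set optimised it on its own).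

The verdicts can be taken item by item. On the barrier: the blind forecast of 48.0 kcal/mol for the barrier in electronic energy at B3LYP-D3/TZVP in the gas phase (above the reactant as the data set optimised it on its own) lies 2.9 kcal/mol under the calculated value. On the new bond between the hydrogen atoms: the blind forecast of 1.02 Å for H9-H5 at the transition state is 0.05 Å longer than the calculated value and counts as a hit. On the bond from nitrogen to hydrogen: the forecast of 1.32 Å for N5-H5 is 0.01 Å shorter than the calculated value and counts as a hit. On the position of the saddle point: the blind forecast that the transition state would be central holds: the saddle point is central.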